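Seeing `C=[C:1]([N:3]=[C:5]=O)[C:9](=O)[OH:2]>>O=[C:9]=[O:2].C=[C:1]1[C:5](=O)[NH:3]1`, the forecaster thought of a decarboxylative ring closure. In the drawn reactant C1 carries the methylene end, N3 of the isocyanate group and C9 of the carboxylic acid group, and H2 is bonded to O2. In the drawn products C9 and O2 belong to carbon dioxide. The other product is a three-membered ring of C1, N3 and C5, with the former H2 on N3 and the methylene end on C1. Two bonds form, C1-C5 and N3-H2, and two break, C9-C1 and O2-H2. C9-O2 rises to a double bond, and N3-C5 drops to a single bond.

The forecaster pictured one motion, with the proton shift and the carbon-carbon closure coupled in a cyclic array. It reasoned that the isocyanate carbon C5 should be electrophilic and that N3 should become a better acceptor as the acid gives up its proton. That electronic push was thought to be reasonable. The forecaster argued that the cost would lie in the three-membered ring being built. It reasoned that small angles would be forced on the carbonyl carbon C5 and on C1. The forecaster reasoned that C1 would have to bend toward C5 while still partly attached to C9, so that this penalty would be felt already at the transition state. The forecaster judged this geometric penalty to outweigh the electronic push. It expected a barrier above those of simple decarboxylations that pass a proton round a six-membered loop.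

For the geometry the forecaster reasoned from the product. The forecaster assumed that the reaction would be only weakly driven in electronic energy. It inferred that the transition state should resemble the product. C1-C5 should then be fairly short already. O2-H2 should be substantially stretched, with the proton moving toward N3. The forecaster concluded that the transition state would be late.

The height of the saddle point is the opening question for the calculation. What follows is electronic energy at ωB97M-V/def2-TZVP on geometries from B3LYP-D3(BJ)/def2-SVP in the gas phase wherever nothing else is named, with each barrier counted from the minimum at the reactant end of the path. The barrier in electronic energy above the minimum at the reactant end of the path in the gas phase, always with the saddle point and the minima on both sides as optimised at B3LYP-D3(BJ)/def2-SVP, comes to 83.3 kcal/mol at B3LYP-D3(BJ)/def2-SVP, 83.5 kcal/mol at M06-2X/def2-TZVP and 84.4 kcal/mol at ωB97M-V/def2-TZVP. The blind forecast of 44.0 kcal/mol for the barrier in electronic energy above the minimum at the reactant end of the path at ωB97M-V/def2-TZVP//B3LYP-D3(BJ)/def2-SVP in the gas phase lies 40.4 kcal/mol under the calculated value. For the whole step the calculation reports a 31.2 kcal/mol reaction energy in electronic energy between the minima at the two ends of the path at ωB97M-V/def2-TZVP//B3LYP-D3(BJ)/def2-SVP in the gas phase. At this level and between these minima the step is uphill, less favourable than the weakly driven reaction that the forecaster assumed.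

The geometry of the saddle point comes next, beginning with the new carbon-carbon bond. The optimised structure has C1-C5 at 1.86 Å at the transition state. The forecast of 1.95 Å for C1-C5 is 0.09 Å longer than the calculated value and counts as a hit. Next comes C1-C5 at 1.44 Å at the product end of the path. On the acid side, H2 starts from O2-H2 at 0.97 Å at the reactant end of the path, and the saddle point has O2-H2 at 2.16 Å at the transition state. The forecast of 1.25 Å for O2-H2 is 0.91 Å shorter than the calculated value. The new bond to the proton shows N3-H2 at 1.03 Å, beside N3-H2 at 1.02 Å at the product end of the path. The carbon that leaves is bonded to C1 with C9-C1 at 1.51 Å at the reactant end of the path, and the saddle point has C9-C1 at 2.66 Å at the transition state.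

Bond orders and charges describe the same atoms on other scales. Charges are IAO charges and bond orders are Wiberg bond orders in the IAO basis, at B3LYP-D3(BJ)/def2-SVP. Charges come in pairs here, one from each point of the path. The calculation pairs C1 with a charge of 0.04 e at the reactant end of the path with C1 with a charge of -0.15 e at the transition state. A second pair is C9 with a charge of 0.51 e at the reactant end of the path and C9 with a charge of 0.67 e at the transition state. For the bonds that form, the bond order of C1-C5 at the transition state, 0.50, is smaller than that of N3-H2, 0.80. For the bonds that break, the bond order of C9-C1 at the transition state, 0.06, and that of O2-H2, 0.03, are about the same. The two bonds that change by order alone have a C9-O2 bond order of 1.86 at the transition state and an N3-C5 bond order of 1.40.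

How far has each bond come? C1-C5 has made 52% of its change in bond order, while N3-H2 has made 92% of its change in bond order. C9-C1 has made 94% of its change in bond order, and O2-H2 has made 98% of its change in bond order. On average the four forming and breaking bonds stand at 84% of their change in bond order. Along the reaction coordinate, along the path N3-H2 changes before C1-C5, and along the path O2-H2 and N3-H2 change together. The path runs in two stages through a single transition state, with no minimum between them. The saddle point has a synchronicity of 0.87 at the transition state. The blind forecast that the transition state would be late holds: this is a late transition state.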